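Question: what is the barrier of the step `N#C[C:11]1=[C:1](C#N)[C@:2]2(c3ccccc3)[CH:8]=[CH:3][C@H:7]1[CH2:9][CH2:4]2>>N#C[c:11]1[c:1](C#N)[c:2](-c2ccccc2)[cH:8][cH:3][cH:7]1.[CH2:9]=[CH2:4]`, and on which choices does the quoted number depend?

The bridgehead C2 bears the phenyl group, and the bridgehead C7 bears a single hydrogen. C1 stands next to C2 and C11 next to C7; each of these two carbons carries a cyano group, and a double bond joins them. A second double bond, C8 to C3, also spans the two bridgeheads. The third link between them is the two-carbon bridge of the methylene carbons C4 and C9. C2-C4 and C7-C9 break, and C9-C4 rises to a double bond in ethylene.

The step drawn here, read from left to right, is a retro-Diels-Alder loss of an alkene from a bicyclooctadiene to an arene.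

The forecaster reasoned that the phenyl group on C2 would stabilize partial charge or radical character there. The forecaster reasoned that the cyano groups on C1 and C11 would help through their gain in conjugation in the new ring. Breaking two carbon-carbon single bonds at once should still cost a lot. The new ring should be only partly stabilized at the saddle point. The forecaster concluded that the substituents would lower the barrier only in part. On the energy balance, the forecaster reasoned that two single bonds would be traded for the new double bond of ethylene and the stabilization of the new ring. The forecaster expected conjugation of the phenyl and cyano groups with that ring to add to the gain. The products should therefore lie beneath the reactant in energy.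

For the climb itself, unless something else is named, an energy here is an electronic energy at ωB97M-V/def2-TZVP on geometries from B3LYP-D3(BJ)/def2-SVP in the gas phase, and a barrier is counted from the reactant at its lowest located minimum. The saddle point stands at a 35.0 kcal/mol barrier in electronic energy above the reactant at its lowest located minimum at ωB97M-V/def2-TZVP//B3LYP-D3(BJ)/def2-SVP in the gas phase. The blind forecast of 38.0 kcal/mol for the barrier in electronic energy above the reactant at its lowest located minimum at ωB97M-V/def2-TZVP//B3LYP-D3(BJ)/def2-SVP in the gas phase came out 3.0 kcal/mol too high.

The path's own reactant end offers a separate starting point, and from there the calculation has a 35.0 kcal/mol barrier in electronic energy above the minimum at the reactant end of the path at ωB97M-V/def2-TZVP//B3LYP-D3(BJ)/def2-SVP in the gas phase.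

The level of theory is the next choice. With the structures kept, keeping the structures of the saddle point and of the minima on both sides as B3LYP-D3(BJ)/def2-SVP gave them, the barrier in electronic energy above the reactant at its lowest located minimum in the gas phase is 28.2 kcal/mol at B3LYP-D3(BJ)/def2-SVP, 27.8 kcal/mol at B3LYP-D3(BJ)/6-31G(d), 33.6 kcal/mol at M06-2X/6-31G(d), 31.7 kcal/mol at M06-2X/def2-TZVP and 35.0 kcal/mol at ωB97M-V/def2-TZVP. Set against the geometry's own level, going from B3LYP-D3(BJ)/def2-SVP to B3LYP-D3(BJ)/6-31G(d)//B3LYP-D3(BJ)/def2-SVP, in electronic energy in the gas phase, moves the barrier, counted from the reactant at its lowest located minimum, by 0.4 kcal/mol, which counts as about the same. Going from B3LYP-D3(BJ)/def2-SVP to M06-2X/6-31G(d)//B3LYP-D3(BJ)/def2-SVP, in electronic energy in the gas phase, raises the barrier, counted from the reactant at its lowest located minimum, by 5.4 kcal/mol. Going from B3LYP-D3(BJ)/def2-SVP to M06-2X/def2-TZVP//B3LYP-D3(BJ)/def2-SVP, in electronic energy in the gas phase, raises the barrier, counted from the reactant at its lowest located minimum, by 3.5 kcal/mol.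

Continuum solvent models are the last choice. Going from the gas phase to a conductor-like polarizable continuum model of toluene at B3LYP-D3(BJ)/def2-SVP, in electronic energy, moves the barrier, counted from the reactant at its lowest located minimum, by 0.5 kcal/mol, which counts as about the same. Going from the gas phase to the SMD (solvation model based on density) continuum model of toluene at B3LYP-D3(BJ)/def2-SVP, in electronic energy, moves the barrier, counted from the reactant at its lowest located minimum, by 0.1 kcal/mol, which counts as about the same. Going from the gas phase to a conductor-like polarizable continuum model of acetonitrile at B3LYP-D3(BJ)/def2-SVP, in electronic energy, moves the barrier, counted from the reactant at its lowest located minimum, by 1.0 kcal/mol, which counts as about the same. Going from the gas phase to the SMD (solvation model based on density) continuum model of acetonitrile at B3LYP-D3(BJ)/def2-SVP, in electronic energy, moves the barrier, counted from the reactant at its lowest located minimum, by 0.6 kcal/mol, which counts as about the same.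

What remains is where the step leads. The step has a -0.5 kcal/mol reaction energy in electronic energy between the minima at the two ends of the path at ωB97M-V/def2-TZVP//B3LYP-D3(BJ)/def2-SVP in the gas phase. It shows a -5.4 kcal/mol reaction energy in electronic energy between the minima at the two ends of the path at B3LYP-D3(BJ)/def2-SVP in the gas phase. It carries a 3.1 kcal/mol reaction energy in electronic energy between the separate, relaxed molecules of the two sides at ωB97M-V/def2-TZVP//B3LYP-D3(BJ)/def2-SVP in the gas phase. Concerning the energy balance, the blind forecast of -12.0 kcal/mol for the reaction energy in electronic energy between the separate, relaxed molecules of the two sides at ωB97M-V/def2-TZVP//B3LYP-D3(BJ)/def2-SVP in the gas phase came out 15.1 kcal/mol too low.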